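What could the forecaster see, and what stayed hidden from it? It had the two structures, the bonds that change, the level and the medium, and every number of the calculation stayed hidden. The reaction as drawn is `CC(=O)O[C:9](/[CH:2]=[CH:7]/CCC[CH:3]=[CH2:1])=[CH2:6]>>CC(=O)O[C:9]1=[CH:2][C@H:7]2CCC[C@H:3]2[CH2:1][CH2:6]1`. As drawn, from left to right, this step is an intramolecular Diels-Alder reaction.

Which atoms do the work? The ester oxygen stands on C9. C9 belongs to a chain of four carbons, C6, C9, C2 and C7, with C9-C6 and C7-C2 drawn as double bonds and C6 as a methylene end. Three methylene groups join C7 to C3, and C3 carries the terminal carbon C1 through a double bond. Two bonds form, C7-C3 and C6-C1. As drawn, C7-C2 drops to a single bond, C9-C6 drops to a single bond, C3-C1 drops to a single bond, and C2-C9 rises to a double bond. The product as drawn holds a six-membered ring fused to a five-membered ring. The path in question has a cis ring fusion at its transition state.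

What should one think from the drawing alone? The forecaster reasoned that the ester oxygen on C9 should act as a donor and make C6 the most nucleophilic carbon of the chain. It expected the unactivated alkene to pull at neither end. C1 should be the easier end of that alkene to reach. One would then expect C6-C1 to be the shorter forming bond at the transition state. C7-C3 should be the longer one, joining two internal carbons under the constraint of the tether. The forecaster argued that the barrier should get little polar assistance from these partners. It expected a central transition state, midway between reactant and product.

Where do the two new bonds stand? The optimised structure has C7-C3 measuring 2.32 Å at the transition state. The forecast of 2.32 Å for C7-C3 is exactly the calculated value and counts as a hit. The other forming bond comes out as C6-C1 measuring 2.17 Å. For this second distance, the forecast of 2.18 Å for C6-C1 is 0.01 Å longer than the calculated value and counts as a hit. A distance needs its end point to mean anything: C7-C3 measuring 1.55 Å at the product end of the path and C6-C1 measuring 1.53 Å.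

A second measure is needed. The charges are IAO charges and the bond orders are of Wiberg's kind, in the IAO basis, at B3LYP-D3(BJ)/def2-SVP. The two new bonds show C7-C3 with a bond order of 0.32 at the transition state and C6-C1 with a bond order of 0.41. The three drawn double bonds show C7-C2 with a bond order of 1.50, C9-C6 with a bond order of 1.45 and C3-C1 with a bond order of 1.52. The central link of the chain shows C2-C9 with a bond order of 1.35. What do these values come to as a share of the whole way? C7-C3 has covered 32% of the way to its product bond order, and C6-C1 has covered 40% of the way to its product bond order. Does the path break into pieces? Along the path the bonds change in one stage, and the forming bonds share a synchronicity of 0.89 at the transition state. On average the two forming bonds stand at 36% of their change in bond order at the transition state. The blind forecast that the transition state would be central does not hold: the transition state is early.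

Now the energies, and a sceptic asks what they are counted against. Energies are given in electronic energy at ωB97M-V/def2-TZVP//B3LYP-D3(BJ)/def2-SVP in the gas phase, unless something else is named, and a barrier is counted from the reactant at its lowest located minimum. The balance of the whole step is a reaction energy in electronic energy between the separate, relaxed molecules of the two sides at ωB97M-V/def2-TZVP//B3LYP-D3(BJ)/def2-SVP in the gas phase that comes to -41.2 kcal/mol. Does the surrounding medium move the climb? Going from the gas phase to the SMD (solvation model based on density) continuum model of acetonitrile at B3LYP-D3(BJ)/def2-SVP, in electronic energy, moves the barrier, counted from the reactant at its lowest located minimum, by 0.0 kcal/mol, which counts as about the same. For the other medium tested, going from the gas phase to the SMD (solvation model based on density) continuum model of toluene at B3LYP-D3(BJ)/def2-SVP, in electronic energy, moves the barrier, counted from the reactant at its lowest located minimum, by 0.1 kcal/mol, which counts as about the same. How high is the climb, and how much hangs on the method? The barrier in electronic energy above the reactant at its lowest located minimum in the gas phase, always with the saddle point and the minima on both sides as optimised at B3LYP-D3(BJ)/def2-SVP, comes to 20.2 kcal/mol at B3LYP-D3(BJ)/def2-SVP, 27.0 kcal/mol at B3LYP/6-31G(d), 18.4 kcal/mol at PBE0-D3(BJ)/def2-SVP, 23.9 kcal/mol at ωB97X-D/def2-SVP and 25.1 kcal/mol at ωB97M-V/def2-TZVP. The blind forecast of 24.0 kcal/mol for the barrier in electronic energy above the reactant at its lowest located minimum at ωB97M-V/def2-TZVP//B3LYP-D3(BJ)/def2-SVP in the gas phase lies 1.1 kcal/mol under the calculated value and counts as a hit.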